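`C/[C:3](O[C:9](=O)[NH2:1])=[CH:5]\N`

Four atoms carry every change in this step, and at the saddle point they stand in a ring of four: N1, C9, C3 and C5. Before any number is worth having, what has to be known is what each of these atoms does.

The reactant is `C/[C:3](O[C:9](=O)[NH2:1])=[CH:5]\N`. C3 bears a methyl group and an oxygen atom, and it is drawn with a double bond to C5, which bears an amino group. The oxygen on C3 leads on to the carbonyl carbon C9, and C9 holds the amino nitrogen N1. The product is `C[C:3]1([CH:5](N)[NH2:1])O[C:9]1=O`. Reading one drawing against the other gives the list of changes. C9-N1 breaks. N1-C5 forms, so that C5 ends with two amino groups. C9-C3 forms, and with the oxygen that already links these two carbons a ring of three atoms closes in the product. C3-C5 drops to a single bond.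

How high is the barrier for such an exchange, and how does the answer depend on the level that is asked? Which structures lie under the numbers? The saddle point and the minima on both sides of it were optimised at B3LYP-D3(BJ)/def2-SVP in the gas phase, and every other level was applied to those same structures as a single point. The convention comes next: unless something else is named, an energy here is an electronic energy at B3LYP-D3(BJ)/def2-SVP in the gas phase, and a barrier is counted from the minimum at the reactant end of the path.

The sceptic's first demand is the shifts, taken one level at a time. What does leaving out the dispersion term, with the basis set kept, do to the barrier? The computed answer is that in electronic energy in the gas phase, the change from B3LYP-D3(BJ)/def2-SVP to B3LYP/def2-SVP//B3LYP-D3(BJ)/def2-SVP moves the barrier, counted from the minimum at the reactant end of the path, by 1.0 kcal/mol, which counts as about the same.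

What comes of asking the next level? Here, in electronic energy in the gas phase, the change from B3LYP-D3(BJ)/def2-SVP to M06-2X/def2-TZVP//B3LYP-D3(BJ)/def2-SVP moves the barrier, counted from the minimum at the reactant end of the path, by 0.6 kcal/mol, which counts as about the same.

And the remaining level? For it, in electronic energy in the gas phase, the change from B3LYP-D3(BJ)/def2-SVP to ωB97M-V/def2-TZVP//B3LYP-D3(BJ)/def2-SVP lowers the barrier, counted from the minimum at the reactant end of the path, by 1.2 kcal/mol.

Shifts alone leave open what the barrier itself is at each level. Side by side, in the same order of levels: keeping the structures of the saddle point and of the minima on both sides as B3LYP-D3(BJ)/def2-SVP gave them, the barrier in electronic energy above the minimum at the reactant end of the path in the gas phase is 68.6 kcal/mol at B3LYP-D3(BJ)/def2-SVP, 69.6 kcal/mol at B3LYP/def2-SVP, 69.2 kcal/mol at M06-2X/def2-TZVP and 67.4 kcal/mol at ωB97M-V/def2-TZVP.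

One question is left. Where does the product minimum stand against the reactant minimum? At the geometry's own level the calculation finds a 32.3 kcal/mol reaction energy in electronic energy between the minima at the two ends of the path at B3LYP-D3(BJ)/def2-SVP in the gas phase. With the dispersion term left out, the step has a 33.3 kcal/mol reaction energy in electronic energy between the minima at the two ends of the path at B3LYP/def2-SVP//B3LYP-D3(BJ)/def2-SVP in the gas phase. The next level returns a 29.9 kcal/mol reaction energy in electronic energy between the minima at the two ends of the path at M06-2X/def2-TZVP//B3LYP-D3(BJ)/def2-SVP in the gas phase. The remaining level yields a 28.1 kcal/mol reaction energy in electronic energy between the minima at the two ends of the path at ωB97M-V/def2-TZVP//B3LYP-D3(BJ)/def2-SVP in the gas phase.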